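In `F/[C:2]([CH:1]=[CH2:7])=[CH:4]\CCC/[CH:5]=[CH:6]/F>>F[C:2]1=[CH:1][CH2:7][C@@H:6](F)[C@@H:5]2CCC[C@H:4]12`, one fluorine sits on C2, bonded to the reacting carbon C4, and a second fluorine sits on the reacting carbon C6, while a chain of three methylene groups joins C4 to C5. The step drawn here, read from left to right, is an intramolecular Diels-Alder reaction. C7-C6 and C4-C5 are the two bonds that form. C1-C2 rises to a double bond, and C7-C1, C2-C4 and C6-C5 each drop to a single bond. The product carries a six-membered ring fused to a five-membered ring, and its fluorine on C2 stands on the C1-C2 double bond. The saddle point has a cis ring fusion at C4-C5, the reacting bond where the two rings meet. The saddle point and the minima on both sides were optimised at B3LYP-D3(BJ)/def2-SVP, and every other level below is a single point on those geometries. How high is the barrier of this step? What reaction energy belongs to it, and how far do the two numbers differ from one level to another?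

What follows is electronic energy at B3LYP-D3(BJ)/def2-SVP in the gas phase, with each barrier counted from the reactant at its lowest located minimum, wherever nothing else is named. The calculation assigns the step a 25.5 kcal/mol barrier in electronic energy above the reactant at its lowest located minimum at B3LYP-D3(BJ)/def2-SVP in the gas phase. Between the two minima it finds a reaction energy of -37.7 kcal/mol in electronic energy between the reactant and the product, each at its lowest located minimum at B3LYP-D3(BJ)/def2-SVP in the gas phase.

The opening single point keeps the functional of the geometry's level and exchanges the basis set, which yields a 25.4 kcal/mol barrier in electronic energy above the reactant at its lowest located minimum at B3LYP-D3(BJ)/6-31G(d)//B3LYP-D3(BJ)/def2-SVP in the gas phase. The same single point brings a reaction energy of -38.1 kcal/mol in electronic energy between the reactant and the product, each at its lowest located minimum at B3LYP-D3(BJ)/6-31G(d)//B3LYP-D3(BJ)/def2-SVP in the gas phase. As for the shift, going from B3LYP-D3(BJ)/def2-SVP to B3LYP-D3(BJ)/6-31G(d)//B3LYP-D3(BJ)/def2-SVP, in electronic energy in the gas phase, moves the barrier, counted from the reactant at its lowest located minimum, by 0.1 kcal/mol: the two values count as about the same.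

On that same basis set, a different functional gives a 27.6 kcal/mol barrier in electronic energy above the reactant at its lowest located minimum at M06-2X/6-31G(d)//B3LYP-D3(BJ)/def2-SVP in the gas phase. The step then has a reaction energy of -43.6 kcal/mol in electronic energy between the reactant and the product, each at its lowest located minimum at M06-2X/6-31G(d)//B3LYP-D3(BJ)/def2-SVP in the gas phase. Here, going from B3LYP-D3(BJ)/def2-SVP to M06-2X/6-31G(d)//B3LYP-D3(BJ)/def2-SVP, in electronic energy in the gas phase, raises the barrier, counted from the reactant at its lowest located minimum, by 2.1 kcal/mol.

Back on the basis set of the geometry's own level, the next single point brings a 23.6 kcal/mol barrier in electronic energy above the reactant at its lowest located minimum at PBE0-D3(BJ)/def2-SVP//B3LYP-D3(BJ)/def2-SVP in the gas phase. Beside it stands a reaction energy of -47.6 kcal/mol in electronic energy between the reactant and the product, each at its lowest located minimum at PBE0-D3(BJ)/def2-SVP//B3LYP-D3(BJ)/def2-SVP in the gas phase. In this case, going from B3LYP-D3(BJ)/def2-SVP to PBE0-D3(BJ)/def2-SVP//B3LYP-D3(BJ)/def2-SVP, in electronic energy in the gas phase, lowers the barrier, counted from the reactant at its lowest located minimum, by 1.9 kcal/mol.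

Another functional on that basis set gives a 29.2 kcal/mol barrier in electronic energy above the reactant at its lowest located minimum at ωB97X-D/def2-SVP//B3LYP-D3(BJ)/def2-SVP in the gas phase. Its companion is a reaction energy of -45.9 kcal/mol in electronic energy between the reactant and the product, each at its lowest located minimum at ωB97X-D/def2-SVP//B3LYP-D3(BJ)/def2-SVP in the gas phase. For this level, going from B3LYP-D3(BJ)/def2-SVP to ωB97X-D/def2-SVP//B3LYP-D3(BJ)/def2-SVP, in electronic energy in the gas phase, raises the barrier, counted from the reactant at its lowest located minimum, by 3.7 kcal/mol.

The remaining level exchanges functional and basis set at once and gives a 30.8 kcal/mol barrier in electronic energy above the reactant at its lowest located minimum at ωB97M-V/def2-TZVP//B3LYP-D3(BJ)/def2-SVP in the gas phase. The same structures then carry a reaction energy of -41.8 kcal/mol in electronic energy between the reactant and the product, each at its lowest located minimum at ωB97M-V/def2-TZVP//B3LYP-D3(BJ)/def2-SVP in the gas phase. Finally, going from B3LYP-D3(BJ)/def2-SVP to ωB97M-V/def2-TZVP//B3LYP-D3(BJ)/def2-SVP, in electronic energy in the gas phase, raises the barrier, counted from the reactant at its lowest located minimum, by 5.3 kcal/mol.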